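The reaction as drawn for the 3-cyanophenyl member is `CC[c:4]1o[cH:2][cH:1][cH:9]1.N#Cc1cccc([CH:5]=[O:7])c1>>CC[C@:4]12O[C@H:2]([CH:1]=[CH:9]1)[C@@H:5](c1cccc(C#N)c1)[O:7]2`. In the furan, `CC[c:4]1o[cH:2][cH:1][cH:9]1`, the ethyl group sits on C4 and C2 carries a hydrogen. The ring oxygen joins these two atoms, and C1 and C9 complete the ring. In the aldehyde, `N#Cc1cccc([CH:5]=[O:7])c1`, C5 carries a hydrogen and the aryl group and is double-bonded to O7. The other member has the same furan and `Clc1ccccc1[CH:5]=[O:7]` as its aldehyde. In both members, the bonds that form are C2-C5 and C4-O7.

What has been changed? The aryl group on C5 is 3-cyanophenyl in one member and 2-chlorophenyl in the other. The change sits directly on C5, a reacting atom that gains a bond. The cyano group stands meta to the ring carbon bound to C5, and the chlorine stands ortho to it.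

What should that change do? The forecaster reasoned that the rate would depend on how willingly C5 accepts the furan carbon. It expected any pull of electron density out of the aryl ring to lower the barrier. The forecaster judged the meta cyano group a strong acceptor. It judged the ortho chlorine a weaker one. The chlorine was also expected to get in the way of the furan approaching C5. The forecaster concluded that the 3-cyanophenyl member would have the lower barrier, and it guessed a size for the gap.

Now the barriers: unless something else is named, barriers are counted from the separated molecules and given in electronic energy, in the gas phase, at ωB97M-V/def2-TZVP//B3LYP-D3(BJ)/def2-SVP. The blind forecast that the 3-cyanophenyl member would have the lower barrier does not hold: the barrier in electronic energy above the separated molecules at ωB97M-V/def2-TZVP//B3LYP-D3(BJ)/def2-SVP in the gas phase for the 3-cyanophenyl member, 20.5 kcal/mol, is higher than that for the 2-chlorophenyl member, 19.4 kcal/mol. As to the gap, the blind forecast of 1.5 kcal/mol for the gap by which the 3-cyanophenyl member would lie below the other, both barriers taken in electronic energy above the separated molecules at ωB97M-V/def2-TZVP//B3LYP-D3(BJ)/def2-SVP in the gas phase, came out 2.6 kcal/mol too large. In the calculation, the barrier in electronic energy above the separated molecules at ωB97M-V/def2-TZVP//B3LYP-D3(BJ)/def2-SVP in the gas phase of the 3-cyanophenyl member lies 1.1 kcal/mol above that of the 2-chlorophenyl member.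

What do the two transition states look like? By bond order is meant the Wiberg bond order in the IAO basis, by charge the IAO charge, at B3LYP-D3(BJ)/def2-SVP. The bonds to ask about are C2-C5, at the carbon that bears the changed group, and C4-O7. The two members are about the same in the share of its change in bond order that C2-C5 has made, the share of its change in bond order that C4-O7 has made, the charge on C2, the charge on C4, the charge on C5 and the charge on O7, all at the transition state. Within the 3-cyanophenyl member, at the transition state of the 3-cyanophenyl member, C4-O7 is less advanced than C2-C5. Along the path, the transition state is central in both members.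

Where does each step end? The two products are `CC[C@@]12C=C[C@@H](O1)[C@@H](c1cccc(C#N)c1)O2` and `CC[C@]12C=C[C@H](O1)[C@H](c1ccccc1Cl)O2`. For these two ends, the reaction energy in electronic energy between the separate, relaxed molecules of the two sides at ωB97M-V/def2-TZVP//B3LYP-D3(BJ)/def2-SVP in the gas phase for the 2-chlorophenyl member, -1.3 kcal/mol, is lower than that for the 3-cyanophenyl member, 0.1 kcal/mol.

How far does the gap hang on the method? The calculation that supplied the geometries gives a barrier of 20.3 kcal/mol in electronic energy above the separated molecules at B3LYP-D3(BJ)/def2-SVP in the gas phase for the 3-cyanophenyl member. Beside it stands a barrier of 19.3 kcal/mol in electronic energy above the separated molecules at B3LYP-D3(BJ)/def2-SVP in the gas phase for the 2-chlorophenyl member.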